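Which number do I quote when someone asks for the barrier of this step?

Let us look at the structures as drawn before we touch any energy: `C/[CH:1]=[CH:7]/C(F)(F)F.O=[N+]([O-])c1ccc([C:2](=[O:8])[O:5][OH:3])cc1>>C[C@H:1]1[C@H:7](C(F)(F)F)[O:3]1.O=[N+]([O-])c1ccc([C:2]([OH:8])=[O:5])cc1`. In the alkene, C1 carries a methyl group and C7 carries a trifluoromethyl group, and a double bond joins these two carbons. In the peracid, O3 carries H3 and is bonded to O5. O5 is bonded to C2, which also holds the carbonyl oxygen O8 and a benzene ring with a nitro group on it.

The step drawn here, read from left to right, is an epoxidation of an alkene by a peracid (the Prilezhaev reaction).

Reading across the arrow, C1-O3 and C7-O3 form, and C1-C7 drops to a single bond. O3-O5 and O3-H3 break, and H3-O8 forms. C2-O8 drops to a single bond, while O5-C2 rises to a double bond. Now for your question. How high is the saddle point of this step? In which kind of energy do we state that height? And from which starting point do we count it?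

We need one convention to begin with: barriers are counted from the separated molecules; unless something else is named they are given in electronic energy, in the gas phase, at ωB97M-V/def2-TZVP//B3LYP-D3(BJ)/def2-SVP. On that footing the step faces a barrier in electronic energy above the separated molecules at ωB97M-V/def2-TZVP//B3LYP-D3(BJ)/def2-SVP in the gas phase that comes to 24.4 kcal/mol.

Now we can walk through the kinds of energy, keeping the same zero. With zero-point energy included, the step shows a barrier in electronic energy with zero-point energy above the separated molecules at ωB97M-V/def2-TZVP//B3LYP-D3(BJ)/def2-SVP in the gas phase that comes to 24.1 kcal/mol. Enthalpy brings a barrier in enthalpy above the separated molecules at ωB97M-V/def2-TZVP//B3LYP-D3(BJ)/def2-SVP in the gas phase that comes to 24.1 kcal/mol. Free energy is the next kind, and there the calculation has a barrier in free energy (harmonic, 1 atm) above the separated molecules at ωB97M-V/def2-TZVP//B3LYP-D3(BJ)/def2-SVP in the gas phase that comes to 35.6 kcal/mol. A separate treatment of the low modes gives a barrier in free energy (low modes after Grimme, 1 atm) above the separated molecules at ωB97M-V/def2-TZVP//B3LYP-D3(BJ)/def2-SVP in the gas phase that comes to 37.6 kcal/mol.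

One more choice remains. The standard state of a free energy for dissolved molecules is the reference concentration at which every species is taken to be present. With that reference, the step has a barrier in free energy (harmonic, 1 M) above the separated molecules at ωB97M-V/def2-TZVP//B3LYP-D3(BJ)/def2-SVP in the gas phase that comes to 33.7 kcal/mol. Combined with the low-mode treatment, it has a barrier in free energy (low modes after Grimme, 1 M) above the separated molecules at ωB97M-V/def2-TZVP//B3LYP-D3(BJ)/def2-SVP in the gas phase that comes to 35.7 kcal/mol.

Then there is the starting point. Where else can the count begin? Here the step shows a barrier in electronic energy above the complex of the two partners at ωB97M-V/def2-TZVP//B3LYP-D3(BJ)/def2-SVP in the gas phase that comes to 28.4 kcal/mol. The free energy from the same minimum appears as a barrier in free energy (harmonic, 1 M) above the complex of the two partners at ωB97M-V/def2-TZVP//B3LYP-D3(BJ)/def2-SVP in the gas phase that comes to 29.4 kcal/mol. Counted from the complex of the two partners the barrier in electronic energy at B3LYP-D3(BJ)/def2-SVP in the gas phase is 6.5 kcal/mol higher than counted from the separated molecules. One caution: in a basis of this size each partner borrows the other's basis functions once the two are close, which lowers the complex and the transition state by a few kcal/mol against the separated molecules (basis-set superposition).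

Finally, we can ask where the step leads. The path shows a reaction energy of -55.2 kcal/mol in electronic energy between the minima at the two ends of the path at B3LYP-D3(BJ)/def2-SVP in the gas phase. It also shows a reaction energy of -55.3 kcal/mol in electronic energy between the minima at the two ends of the path at ωB97M-V/def2-TZVP//B3LYP-D3(BJ)/def2-SVP in the gas phase.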